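Let us start with what is on the board: `FC(F)(F)/[CH:3]=[CH:9]/COC/[CH:5]=[CH:4]/[CH:7]=[CH2:6]`. C3 bears the trifluoromethyl group and is doubly bonded to C9. C9 carries a methylene group, then comes the ether oxygen, then a second methylene group, and that one sits on C5. From C5 the chain runs through C4 and C7 out to C6, which is a plain methylene end with nothing else on it. We have a butadiene unit and a substituted alkene in one molecule, joined by a link of three atoms.

The product is `FC(F)(F)[C@@H:3]1[CH2:6][CH:7]=[CH:4][C@H:5]2COC[C@H:9]21`. C6-C3 forms and C5-C9 forms. C7-C4 rises to a double bond. C6-C7 drops to a single bond, C4-C5 drops to a single bond, and C3-C9 drops to a single bond. As drawn, the product has a six-membered carbocycle fused to a five-membered ring that holds the oxygen. The path we follow is the one with the cis shape.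

What would one expect from the structures alone? The forecaster reasoned that the short link keeps C5 and C9 near each other, so that C5-C9 should change before C6-C3. It thought that the trifluoromethyl group on C3 would push the same way, making C3 the site that bonds later. The forecaster expected one saddle point with no intermediate all the same, and so a path in one stage. For the barrier, the forecaster reasoned that the trifluoromethyl group should bring it down while the link and the cis arrangement should push it up again. The forecaster judged that the reaction would be neither strongly exothermic nor endothermic, so that the transition state should be central.

Now we walk the path, and we need two conventions on the board. For energies, the level is B3LYP-D3(BJ)/def2-SVP in the gas phase and the energies are given in electronic energy, unless something else is named; a barrier is counted from the minimum at the reactant end of the path. For the bonds, by bond order is meant the Wiberg bond order in the IAO basis.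

We look at the two carbon-carbon contacts near the reactant end: 3% into the stretch of the path in which the bonds change, the electronic energy at B3LYP-D3(BJ)/def2-SVP in the gas phase stands at 8.7 kcal/mol above the minimum at the reactant end of the path; C6-C3 is 2.76 Å long (bond order 0.06), C5-C9 is 2.63 Å long (0.06).

Where does the top of the hill come? In the calculation the transition state comes at 45% of the stretch of the path in which the bonds change. At that top we find a barrier of 17.3 kcal/mol in electronic energy above the minimum at the reactant end of the path at B3LYP-D3(BJ)/def2-SVP in the gas phase. Beside it we write the single-point value, a barrier of 21.8 kcal/mol in electronic energy above the minimum at the reactant end of the path at ωB97M-V/def2-TZVP//B3LYP-D3(BJ)/def2-SVP in the gas phase. On the height, the blind forecast of 24.0 kcal/mol for the barrier in electronic energy above the minimum at the reactant end of the path at B3LYP-D3(BJ)/def2-SVP in the gas phase was 6.7 kcal/mol too high. The blind forecast that the transition state would be central does not hold: judged by how far the bond changes have come, the transition state is early.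

Next we ask how the two new bonds stand relative to each other. At the transition state, C6-C3 and C5-C9 are about equally far along. Further on, C6-C3 reaches half of its change at 55% of the stretch of the path in which the bonds change, and C5-C9 reaches half of its change at 56% of that stretch. As to the sequence, the blind forecast that C5-C9 would change before C6-C3 along the path does not hold: along the path C6-C3 and C5-C9 change together.

Past the top we look at the same two contacts once again, on the product side: 77% into the stretch of the path in which the bonds change, the electronic energy at B3LYP-D3(BJ)/def2-SVP in the gas phase stands at 0.9 kcal/mol below the minimum at the reactant end of the path; C6-C3 is 1.92 Å long (bond order 0.80), C5-C9 is 1.90 Å long (0.78).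

What remains is the number of stages along the way, and here the blind forecast that the path would run in one stage holds: the path has a single stage.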